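The bonds to look for in `CC/[N:5]=[C:1](\C)[N:9](C(F)F)[C:4](C)=O>>CC[N:5](/[C:1](C)=[N:9]/C(F)F)[C:4](C)=O` are C4-N5, which has to be made, and C4-N9, which has to be broken. The step drawn here, read from left to right, is a 1,3-shift of an acyl group between the two nitrogens of an amidine. What do you have in the reactant? Start at C1, which carries a methyl group and two nitrogens: N5 through a double bond and N9 through a single bond. N5 has an ethyl group as its other neighbour. N9 has three neighbours: C1, the carbon of a difluoromethyl group, and C4. And what is C4? It is the carbonyl carbon of an acetyl group, so besides N9 it carries a methyl group and a doubly bonded oxygen. What is new in the product? You now find C4 bonded to N5, and N5 bears the ethyl group, the acetyl group and C1. N9-C1 rises to a double bond, which leaves N9 with C1 and the difluoromethyl group as its neighbours. C1-N5 drops to a single bond. Both barriers are electronic energies in the gas phase, counted from the reactant at its lowest located minimum, on geometries from B3LYP-D3(BJ)/def2-SVP. +0.5 kcal/mol: by so much this step's barrier moves from B3LYP-D3(BJ)/def2-SVP, 26.8 kcal/mol, to ωB97M-V/def2-TZVP, 27.3 kcal/mol. The moves of 86 steps computed alike in its class have the median +1.4 kcal/mol; between +0.6 kcal/mol and +2.0 kcal/mol fall eight of ten moves: this step lies under the lower end of that span. The rule to carry over to a next step of this class computed alike: barrier at B3LYP-D3(BJ)/def2-SVP plus the class's median gives the barrier at ωB97M-V/def2-TZVP, within 0.8 kcal/mol for eight of ten or more of the steps counted. Before anything is added, this step's two barriers stand 0.5 kcal/mol apart; once the median is added the distance is 0.9 kcal/mol (the sum: 28.2 kcal/mol): outside the allowance; here the barrier at B3LYP-D3(BJ)/def2-SVP taken as it is lies nearer than the sum. This step belongs to the 86 steps counted.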